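How far does the barrier of the step `COC/[CH:6]=[CH:1]/[CH:9]=[CH2:3].CCC[CH:4]=[O:2]>>CCC[C@@H:4]1[CH2:3][CH:9]=[CH:1][C@@H:6](COC)[O:2]1` differ from one level of theory to another, with the geometries taken from one optimisation?

Two bonds have to be made, C3-C4 and C6-O2. C3 is the methylene end of the four-carbon chain, C6 is its other end and carries the methoxymethyl group, and C4 is the carbonyl carbon of the aldehyde, with the propyl group on it. C4-O2 drops to a single bond, C3-C9 and C1-C6 each drop to a single bond, and C9-C1 rises to a double bond. The ring of the drawn product holds six atoms: O2, C4, C3, C9, C1 and C6.

As drawn, from left to right, this step is a hetero-Diels-Alder reaction of a diene with a heterodienophile.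

The saddle point and the minima on both sides were optimised at B3LYP-D3(BJ)/def2-SVP, and each other level named below is a single point on those geometries. At the saddle point the reacting atoms form a ring of six atoms, and its shape is exo, with the propyl group as the reference. Two questions are open. What does each other level do to the barrier? And what barrier and what reaction energy stand at each level? For the energies, unless something else is named, barriers are counted from the separated molecules and given in electronic energy, in the gas phase, at B3LYP-D3(BJ)/def2-SVP.

Begin with the shifts, taking one functional after the other and then one basis set after the other. Going from B3LYP-D3(BJ)/def2-SVP to M06-2X/6-31G(d)//B3LYP-D3(BJ)/def2-SVP, in electronic energy in the gas phase, raises the barrier, counted from the separated molecules, by 2.0 kcal/mol. The next level has the basis set of the optimisation, and here, going from B3LYP-D3(BJ)/def2-SVP to PBE0-D3(BJ)/def2-SVP//B3LYP-D3(BJ)/def2-SVP, in electronic energy in the gas phase, lowers the barrier, counted from the separated molecules, by 1.4 kcal/mol. With the basis set changed as well, going from B3LYP-D3(BJ)/def2-SVP to PBE0-D3(BJ)/def2-TZVP//B3LYP-D3(BJ)/def2-SVP, in electronic energy in the gas phase, raises the barrier, counted from the separated molecules, by 1.6 kcal/mol.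

Turning to the barriers themselves, the barrier in electronic energy above the separated molecules in the gas phase, always with the saddle point and the minima on both sides as optimised at B3LYP-D3(BJ)/def2-SVP, comes to 18.0 kcal/mol at B3LYP-D3(BJ)/def2-SVP, 20.0 kcal/mol at M06-2X/6-31G(d), 16.6 kcal/mol at PBE0-D3(BJ)/def2-SVP and 19.6 kcal/mol at PBE0-D3(BJ)/def2-TZVP.

The remaining question concerns the two sides of the step, the open reactants and the ring. For the level of the optimisation, the calculation yields a reaction energy of -27.0 kcal/mol at B3LYP-D3(BJ)/def2-SVP in the gas phase, in electronic energy, between the separate, relaxed molecules of the two sides. The next single point in the same order brings a reaction energy of -33.1 kcal/mol at M06-2X/6-31G(d)//B3LYP-D3(BJ)/def2-SVP in the gas phase, in electronic energy, between the separate, relaxed molecules of the two sides. After it come a reaction energy of -34.9 kcal/mol at PBE0-D3(BJ)/def2-SVP//B3LYP-D3(BJ)/def2-SVP in the gas phase, in electronic energy, between the separate, relaxed molecules of the two sides and a reaction energy of -29.0 kcal/mol at PBE0-D3(BJ)/def2-TZVP//B3LYP-D3(BJ)/def2-SVP in the gas phase, in electronic energy, between the separate, relaxed molecules of the two sides.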